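Two new bonds have to be made in `CC/[CH:3]=[N+:5](/C)[O-:7].C[C:2]#[C:1]c1ncco1>>CC[C@H:3]1[N:5](C)[O:7][C:1](c2ncco2)=[C:2]1C`: C3-C2 and O7-C1. No bond is drawn as breaking outright. C3-N5 drops to a single bond, and C2-C1, drawn triple on the left, is drawn double on the right. C3 carries the ethyl group and N5 a methyl group, while C2 carries a methyl group and C1 the oxazole ring. O7 ends up bonded to the carbon that bears the oxazole ring and C3 to the carbon that bears the methyl group, so the product contains a five-membered ring of C3, N5, O7, C1 and C2.

The step drawn here, read from left to right, is a 1,3-dipolar cycloaddition of a nitrone to an alkyne.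

This step passes through a saddle point, and the height of that one point can be quoted as several numbers. How high is it? Which number is meant by the barrier once the kind of energy changes? Which way does each change of kind move it, and what happens when the geometries stay as they are and the level of theory changes?

As the starting convention, unless the sentence names something else, read every energy as electronic energy at ωB97M-V/def2-TZVP on geometries from B3LYP-D3(BJ)/def2-SVP in the gas phase and every barrier as measured from the complex of the two partners. On this footing, the calculation gives a barrier of 21.7 kcal/mol above the complex of the two partners, in electronic energy at ωB97M-V/def2-TZVP//B3LYP-D3(BJ)/def2-SVP in the gas phase.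

Zero-point energy is the first term to bring in, and with it the step has a barrier of 21.7 kcal/mol above the complex of the two partners, in electronic energy with zero-point energy at ωB97M-V/def2-TZVP//B3LYP-D3(BJ)/def2-SVP in the gas phase. At B3LYP-D3(BJ)/def2-SVP in the gas phase, electronic energy with zero-point energy in place of electronic energy moves the barrier, counted from the complex of the two partners, by 0.0 kcal/mol: the two values count as about the same.

The quantity to take up now is the heat absorbed at constant pressure on the way from the start of the step to the saddle point. For this step the value is a barrier of 20.8 kcal/mol above the complex of the two partners, in enthalpy at ωB97M-V/def2-TZVP//B3LYP-D3(BJ)/def2-SVP in the gas phase.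

The next kind of energy brings a barrier of 24.0 kcal/mol above the complex of the two partners, in free energy (harmonic, 1 atm) at ωB97M-V/def2-TZVP//B3LYP-D3(BJ)/def2-SVP in the gas phase. At B3LYP-D3(BJ)/def2-SVP in the gas phase, free energy (harmonic, 1 atm) in place of electronic energy raises the barrier, counted from the complex of the two partners, by 2.3 kcal/mol.

The treatment of the low modes comes next, and the step then has a barrier of 22.9 kcal/mol above the complex of the two partners, in free energy (low modes after Grimme, 1 atm) at ωB97M-V/def2-TZVP//B3LYP-D3(BJ)/def2-SVP in the gas phase.

The standard state is the remaining choice, and the two treatments of the modes give a barrier of 24.0 kcal/mol above the complex of the two partners, in free energy (harmonic, 1 M) at ωB97M-V/def2-TZVP//B3LYP-D3(BJ)/def2-SVP in the gas phase and a barrier of 22.9 kcal/mol above the complex of the two partners, in free energy (low modes after Grimme, 1 M) at ωB97M-V/def2-TZVP//B3LYP-D3(BJ)/def2-SVP in the gas phase.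

The structures can also stay fixed while the method changes. Keeping the structures of the saddle point and of the minima on both sides as B3LYP-D3(BJ)/def2-SVP gave them, the barrier in electronic energy above the complex of the two partners in the gas phase is 19.3 kcal/mol at B3LYP-D3(BJ)/def2-SVP, 19.2 kcal/mol at B3LYP/6-31G(d), 17.7 kcal/mol at B3LYP-D3(BJ)/6-31G(d), 20.8 kcal/mol at M06-2X/6-31G(d) and 21.7 kcal/mol at ωB97M-V/def2-TZVP. Each of these can be set against the method that produced the geometries. Going from B3LYP-D3(BJ)/def2-SVP to B3LYP/6-31G(d)//B3LYP-D3(BJ)/def2-SVP, in electronic energy in the gas phase, moves the barrier, counted from the complex of the two partners, by 0.1 kcal/mol: the two values count as about the same. Going from B3LYP-D3(BJ)/def2-SVP to B3LYP-D3(BJ)/6-31G(d)//B3LYP-D3(BJ)/def2-SVP, in electronic energy in the gas phase, lowers the barrier, counted from the complex of the two partners, by 1.6 kcal/mol. Going from B3LYP-D3(BJ)/def2-SVP to M06-2X/6-31G(d)//B3LYP-D3(BJ)/def2-SVP, in electronic energy in the gas phase, raises the barrier, counted from the complex of the two partners, by 1.5 kcal/mol.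

Past the saddle point the path runs on to the ring. The step has a reaction energy that comes to -39.0 kcal/mol between the minima at the two ends of the path, in electronic energy at B3LYP-D3(BJ)/def2-SVP in the gas phase. The step shows a reaction energy that comes to -42.9 kcal/mol between the minima at the two ends of the path, in electronic energy at ωB97M-V/def2-TZVP//B3LYP-D3(BJ)/def2-SVP in the gas phase.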